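`[CH:2]#[N+:6][S-:5].CC(=O)c1ccc([C:3]#[CH:7])cc1`

Take the bonds C2-C3 and S5-C7 in `[CH:2]#[N+:6][S-:5].CC(=O)c1ccc([C:3]#[CH:7])cc1>>CC(=O)c1ccc(-[c:3]2[cH:2][n:6][s:5][cH:7]2)cc1`. As drawn, from left to right, this step is a 1,3-dipolar cycloaddition of a nitrile sulfide to an alkyne. C2-C3 and S5-C7 are both new on the product side, and no pair of atoms bonded among the reactants comes apart. One partner is `[CH:2]#[N+:6][S-:5]`, a three-atom chain of C2, N6 and S5 with a formal plus charge on N6 and a formal minus charge on S5. C2 carries one hydrogen, and S5 has no further substituent. The other partner is `CC(=O)c1ccc([C:3]#[CH:7])cc1`, a terminal alkyne: C7 bears one hydrogen, and C3 bears a benzene ring with an acetyl group para to the alkyne. The new bonds join the two ends of the chain to the two ends of the alkyne, C2 to the aryl-bearing C3 and S5 to the hydrogen-bearing C7. On the product side stands a single molecule, `CC(=O)c1ccc(-[c:3]2[cH:2][n:6][s:5][cH:7]2)cc1`. Its new ring has five members, three carbons, one nitrogen and one sulfur, and the molecule carries no formal charges. C2-N6 and C3-C7 are each drawn triple among the reactants; in a drawing of the product with alternating bonds, each is a double bond. Everything here is at B3LYP-D3(BJ)/def2-SVP in the gas phase, the geometries and harmonic frequencies too; for both reaction energies the reactant side's energy is taken off the product side's: a difference between the separate, relaxed molecules of the two sides; the class is one in which two molecules become one; free energies are for ideal gases at 298.15 K, each species at 1 atm. In electronic energy the reaction energy is -83.6 kcal/mol, in free energy -66.4 kcal/mol: this step's correction comes to +17.2 kcal/mol. +13.5 kcal/mol is the entropy term by itself: two freely moving molecules have become one, which trades translation and rotation for vibration; zero-point energy and thermal enthalpy make up the other +3.7 kcal/mol of the correction. Taking every class together, over 22,021 computed steps in which two molecules become one, none larger than 28 non-hydrogen atoms, +18.1 kcal/mol is the median correction, and from +16.1 kcal/mol to +19.7 kcal/mol lie four in five; for a step whose class is not counted, that gives: electronic reaction energy plus 18.1 kcal/mol, margin 2.0 kcal/mol. That margin comes from the classes counted, most of them cycloadditions, and does not hold for every class: many steps that join two molecules add only about 15 kcal/mol. Within the class, over 396 counted steps, the correction has its median at +17.4 kcal/mol; +15.9 kcal/mol to +19.4 kcal/mol holds four of five; the step told here stands inside that range. The class's rule gives a further step's reaction energy in free energy as its electronic reaction energy plus 17.4 kcal/mol, give or take 2.0 kcal/mol, as far as that range reaches from the median; the two margins come from how far the corrections scatter; the error of the level itself is in neither. Here the rule by the count of molecules yields -65.5 kcal/mol and the calculation -66.4 kcal/mol: a gap of 0.9 kcal/mol, inside that rule's margin of 2.0 kcal/mol. With the class's median instead, -83.6 kcal/mol plus 17.4 kcal/mol makes -66.2 kcal/mol, 0.2 kcal/mol away from the computed -66.4 kcal/mol, inside the class's margin of 2.0 kcal/mol; on this step the class's rule is the closer of the two.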